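Student: What does each side of this step hold, and which bonds change between them?

Tutor: Begin with the groups in the drawing: `CO[CH2:4][C@@H:7](C)[O:3][CH:6]=[O:2]>>CO/[CH:4]=[CH:7]/C.[O:3]=[CH:6][OH:2]`. As drawn, from left to right, this step is an ester pyrolysis (syn elimination of an acid from a carboxylic or carbonic ester). The left side is one molecule, the formate ester `CO[CH2:4][C@@H:7](C)[O:3][CH:6]=[O:2]`. Its carbon C7 carries a methyl group, one hydrogen and the ester oxygen O3. Next to C7 stands C4, which carries a methoxy group and two hydrogens, H4 among them. O3 is bonded to the formyl carbon C6, and O2 is the carbonyl oxygen on C6. The right side holds two molecules: the enol ether `C/[CH:7]=[CH:4]/OC` and formic acid `[O:3]=[CH:6][OH:2]`. On the product side H4-O2 is the new bond, while H4-C4 and C7-O3 are gone. C4-C7 rises to a double bond, O3-C6 rises to a double bond, and C6-O2 drops to a single bond. At the transition state the reacting atoms form a ring of six atoms. Each reaction energy is taken between the separate, relaxed molecules of the two sides; the geometries come from B3LYP-D3(BJ)/def2-SVP and stay the same at both levels; the energies are electronic, in the gas phase. This step's reaction energy is 16.7 kcal/mol at B3LYP-D3(BJ)/def2-SVP and 11.8 kcal/mol at B3LYP-D3(BJ)/def2-TZVP, a shift of -4.9 kcal/mol. Over 220 counted steps of this class, the shift has a median of -5.3 kcal/mol, eight of ten from -6.3 kcal/mol to -4.7 kcal/mol; this step, one of those counted, lies inside that span. For a further step of this class, the reaction energy at B3LYP-D3(BJ)/def2-TZVP is estimated as the one at B3LYP-D3(BJ)/def2-SVP less 5.3 kcal/mol, give or take 1.0 kcal/mol, as far as that span reaches from the median; the margin is on the shift between the two levels alone, not on how accurate either level is. This step by the rule: 16.7 kcal/mol less 5.3 kcal/mol comes to 11.4 kcal/mol, against 11.8 kcal/mol at B3LYP-D3(BJ)/def2-TZVP, a gap of 0.4 kcal/mol, inside the margin.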